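The forecaster saw the two reactants `C[C:6](O)=[O:8]` and `C=[CH:4]C`, the product `C=[C:4](C)[C:6](C)(O)[OH:8]`, and the bonds that change. It saw no energy, no distance and no bond order of the saddle point. What anyone can read off the drawings comes first. C6 is the carboxyl carbon of the acid and carries a methyl group, a hydroxyl group and the doubly bonded O8. C4 is the inner alkene carbon of propene and carries a methyl group and H4. Between the reactants and the product, C6-C4 forms, O8-H4 forms and C4-H4 breaks, while C6-O8 drops to a single bond. The alkene double bond is drawn on both sides. The four reacting atoms C4, H4, O8 and C6 close a ring of four at the transition state, and the product side is one molecule, a carbon with two hydroxyl groups, a methyl group and the alkenyl group.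

From these drawings the forecaster reasoned toward a barrier. It reasoned that propene would draw no relief from the step, since its double bond would remain. The forecaster argued that a strong vinylic bond to hydrogen would have to be given up, and that the carbonyl group would lose its conjugation with the neighbouring hydroxyl group. A ring of four atoms was thought to be a poor arrangement for a hydrogen that should shift sideways to oxygen while the carbon-carbon bond closes. In the forecaster's view neither the methyl group on the alkene carbon nor the hydroxyl group on the carboxyl carbon would help. The barrier was therefore expected to be very large.

On the look of the saddle point, the forecaster assumed that the product would lie above the reactants in energy. It reasoned that the transition state should therefore look like the product. The new carbon-carbon contact was expected to be fairly short, and the hydrogen was expected to sit close to oxygen.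

Now the calculation. At the saddle point the geometry has C6-C4 at 2.06 Å and O8-H4 at 1.27 Å and C4-H4 at 1.40 Å at the transition state. For what follows on bonding, charges are IAO charges and bond orders are Wiberg bond orders in the IAO basis, at B3LYP-D3(BJ)/def2-SVP on the data set's geometries. The calculation gives C6-C4 with a bond order of 0.38 at the transition state, O8-H4 with a bond order of 0.33 and C4-H4 with a bond order of 0.34. The carbonyl bond appears as C6-O8 with a bond order of 1.16. On how far each bond has changed: C6-C4 stands at 40% of its change in bond order, and O8-H4 stands at 39% of its change in bond order. For the bond to hydrogen on carbon, C4-H4 stands at 64% of its change in bond order. Over the whole set, on average the three forming and breaking bonds stand at 48% of their change in bond order. The charges in the ring of four are C4 with a charge of -0.20 e, H4 with a charge of 0.33 e and O8 with a charge of -0.63 e.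

The energies need their convention: the level is B3LYP-D3/TZVP in the gas phase and the energies are given in electronic energy, unless something else is named; a barrier is counted from the separate reactants, each as the data set optimised it on its own. The RGD1 data set reports no path followed from this saddle point at a DFT level; it assigned the saddle point to this reaction with a trained classifier; the energies, at B3LYP-D3/TZVP, are the set's own, and the bond orders and charges are ours, at B3LYP-D3(BJ)/def2-SVP on the set's geometries. The calculation gives a barrier in electronic energy at B3LYP-D3/TZVP in the gas phase (above the separate reactants, each as the data set optimised it on its own) that comes to 71.6 kcal/mol. Between the two sides it gives a reaction energy of -0.3 kcal/mol in electronic energy at B3LYP-D3/TZVP in the gas phase (between the molecules of the two sides, each as the data set optimised it on its own). For the back reaction it gives a 71.9 kcal/mol reverse barrier in electronic energy at B3LYP-D3/TZVP in the gas phase (above the product as the data set optimised it on its own).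

The verdicts can be taken item by item. On the barrier: the blind forecast of 68.0 kcal/mol for the barrier in electronic energy at B3LYP-D3/TZVP in the gas phase (above the separate reactants, each as the data set optimised it on its own) lies 3.6 kcal/mol under the calculated value. On the carbon-carbon distance: the blind forecast of 2.05 Å for C6-C4 at the transition state is 0.01 Å shorter than the calculated value and counts as a hit. On the distance from oxygen to hydrogen: the forecast of 1.30 Å for O8-H4 is 0.03 Å longer than the calculated value and counts as a hit. On the position of the saddle point: the blind forecast that the transition state would be late does not hold: the saddle point is central.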